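`C[C:8](=O)[N:6](C)/[CH:4]=[N:9]/c1ccncc1`

I start with the drawing. C8 is the carbonyl carbon of an acetyl group, and it sits on N6. N6 also carries a methyl group and is joined to C4. C4 bears one hydrogen and a double bond to N9. N9 carries a pyridine ring.

Here is the step: `C[C:8](=O)[N:6](C)/[CH:4]=[N:9]/c1ccncc1>>C[C:8](=O)[N:9](c1ccncc1)/[CH:4]=[N:6]/C`.

I read off the changes. C8-N9 forms. C8-N6 breaks. N6-C4 rises to a double bond, and C4-N9 drops to a single bond. The acetyl group has moved from N6 to N9, while the methyl group stays on N6 and the ring stays on N9.

The step drawn here, read from left to right, is a 1,3-shift of an acyl group between the two nitrogens of an amidine.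

Three questions now. How high is the saddle point between these two structures? Which kind of energy do I quote for it? From which minimum do I count?

I fix the convention before I write any energy. Barriers are counted from the reactant at its lowest located minimum; unless something else is named they are given in electronic energy, in the gas phase, at ωB97M-V/def2-TZVP//B3LYP-D3(BJ)/def2-SVP.

I begin with the bare electronic energy. The step has a barrier of 40.2 kcal/mol in electronic energy above the reactant at its lowest located minimum at ωB97M-V/def2-TZVP//B3LYP-D3(BJ)/def2-SVP in the gas phase.

What happens once zero-point energy comes in? I write down a barrier of 38.2 kcal/mol in electronic energy with zero-point energy above the reactant at its lowest located minimum at ωB97M-V/def2-TZVP//B3LYP-D3(BJ)/def2-SVP in the gas phase.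

Next, the calculation gives a barrier of 38.3 kcal/mol in enthalpy above the reactant at its lowest located minimum at ωB97M-V/def2-TZVP//B3LYP-D3(BJ)/def2-SVP in the gas phase.

Then comes free energy, and I take the harmonic form of it at its pressure standard. That form yields a barrier of 38.2 kcal/mol in free energy (harmonic, 1 atm) above the reactant at its lowest located minimum at ωB97M-V/def2-TZVP//B3LYP-D3(BJ)/def2-SVP in the gas phase.

I can also state the shift on its own. Going from electronic energy to free energy (harmonic, 1 atm) at B3LYP-D3(BJ)/def2-SVP in the gas phase lowers the barrier, counted from the reactant at its lowest located minimum, by 2.0 kcal/mol.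

What about the treatment of low modes? I switch it and note a barrier of 38.3 kcal/mol in free energy (low modes after Grimme, 1 atm) above the reactant at its lowest located minimum at ωB97M-V/def2-TZVP//B3LYP-D3(BJ)/def2-SVP in the gas phase.

One choice remains among the kinds of energy. The standard state of a free energy for a dissolved species is the fixed concentration at which that species is counted. With the harmonic modes, that state gives a barrier of 38.2 kcal/mol in free energy (harmonic, 1 M) above the reactant at its lowest located minimum at ωB97M-V/def2-TZVP//B3LYP-D3(BJ)/def2-SVP in the gas phase. With the low-mode treatment, it gives a barrier of 38.3 kcal/mol in free energy (low modes after Grimme, 1 M) above the reactant at its lowest located minimum at ωB97M-V/def2-TZVP//B3LYP-D3(BJ)/def2-SVP in the gas phase.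

Now the starting point of the count. The step runs inside a single molecule. The path has a minimum at its reactant end, and that minimum is a starting point of its own. Counted from there, the step has a barrier of 37.6 kcal/mol in electronic energy above the minimum at the reactant end of the path at ωB97M-V/def2-TZVP//B3LYP-D3(BJ)/def2-SVP in the gas phase.

Last, I ask where the step leads.

The step has a reaction energy in electronic energy between the minima at the two ends of the path at ωB97M-V/def2-TZVP//B3LYP-D3(BJ)/def2-SVP in the gas phase that comes to 6.1 kcal/mol.

The step shows a reaction energy in electronic energy between the minima at the two ends of the path at B3LYP-D3(BJ)/def2-SVP in the gas phase that comes to 7.0 kcal/mol.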